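How high is the barrier of this step, given that one saddle point can be quoted as several different numbers?

Let us start with the drawing, `C[C:6]#[C:4][C@@H:5](C1OCCO1)[O:2][S:3]C>>C[C:6](=[C:4]=[CH:5]C1OCCO1)[S@@:3](C)=[O:2]`, and read it slowly. C5 carries the cyclic acetal group and O2. O2 is joined to S3, and S3 bears a methyl group. C5 is also joined to C4, an end of the triple bond C6-C4, and C6 carries a methyl group. On the right, S3 sits on C6 and still holds O2, while C6, C4 and C5 make up the allene. The new bond C6-S3 forms and C5-O2 breaks. C4-C5 and O2-S3 each rise to a double bond, and C6-C4 drops to a double bond. At the transition state the reacting atoms form a ring of five atoms.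

As drawn, from left to right, this step is a [2,3]-sigmatropic rearrangement of a propargylic sulfenate to an allenyl sulfoxide.

The forecaster reasoned that the sulfur-oxygen bond should be far stronger in the sulfoxide than in the sulfenate. It expected the linear alkyne to help, on the mistaken premise that this shape would leave sulfur needing to bend only a little toward C6; in fact the linear alkyne holds C6 away from sulfur and must itself bend. The forecaster judged the acetal group on C5 to be a spectator. The forecaster concluded that the barrier should be modest. It also expected a clearly downhill reaction, with the allenyl sulfoxide far preferred over the propargylic sulfenate.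

Now we need a convention for the numbers. Energies are given in electronic energy at ωB97M-V/def2-TZVP//B3LYP-D3(BJ)/def2-SVP in the gas phase and a barrier is counted from the reactant at its lowest located minimum, unless something else is named.

The first rung of the ladder is a barrier that comes to 22.9 kcal/mol in electronic energy above the reactant at its lowest located minimum at ωB97M-V/def2-TZVP//B3LYP-D3(BJ)/def2-SVP in the gas phase. The blind forecast of 14.0 kcal/mol for the barrier in electronic energy above the reactant at its lowest located minimum at ωB97M-V/def2-TZVP//B3LYP-D3(BJ)/def2-SVP in the gas phase proved 8.9 kcal/mol too low.

With the zero-point term in place, the calculation has a barrier that comes to 21.7 kcal/mol in electronic energy with zero-point energy above the reactant at its lowest located minimum at ωB97M-V/def2-TZVP//B3LYP-D3(BJ)/def2-SVP in the gas phase. The next rung is a barrier that comes to 21.2 kcal/mol in enthalpy above the reactant at its lowest located minimum at ωB97M-V/def2-TZVP//B3LYP-D3(BJ)/def2-SVP in the gas phase.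

The free energy of activation is the difference in free energy between the transition state and the reactant, the quantity that enters the rate of a step. Here the calculation arrives at a barrier that comes to 23.5 kcal/mol in free energy (harmonic, 1 atm) above the reactant at its lowest located minimum at ωB97M-V/def2-TZVP//B3LYP-D3(BJ)/def2-SVP in the gas phase. A separate treatment of the low modes yields a barrier that comes to 22.5 kcal/mol in free energy (low modes after Grimme, 1 atm) above the reactant at its lowest located minimum at ωB97M-V/def2-TZVP//B3LYP-D3(BJ)/def2-SVP in the gas phase. The standard state comes next, and the harmonic case has a barrier that comes to 23.5 kcal/mol in free energy (harmonic, 1 M) above the reactant at its lowest located minimum at ωB97M-V/def2-TZVP//B3LYP-D3(BJ)/def2-SVP in the gas phase. Its counterpart for the low modes is a barrier that comes to 22.5 kcal/mol in free energy (low modes after Grimme, 1 M) above the reactant at its lowest located minimum at ωB97M-V/def2-TZVP//B3LYP-D3(BJ)/def2-SVP in the gas phase.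

From where do we count? The path itself begins in a minimum of its own. Counted from there, the step has a barrier that comes to 21.4 kcal/mol in electronic energy above the minimum at the reactant end of the path at ωB97M-V/def2-TZVP//B3LYP-D3(BJ)/def2-SVP in the gas phase.

Where does the step lead? The calculation has a reaction energy that comes to -2.7 kcal/mol in electronic energy between the reactant and the product, each at its lowest located minimum at ωB97M-V/def2-TZVP//B3LYP-D3(BJ)/def2-SVP in the gas phase. The blind forecast of -20.0 kcal/mol for the reaction energy in electronic energy between the reactant and the product, each at its lowest located minimum at ωB97M-V/def2-TZVP//B3LYP-D3(BJ)/def2-SVP in the gas phase proved 17.3 kcal/mol too low. The path has a reaction energy that comes to -0.5 kcal/mol in electronic energy between the minima at the two ends of the path at ωB97M-V/def2-TZVP//B3LYP-D3(BJ)/def2-SVP in the gas phase. It also has a reaction energy that comes to 9.5 kcal/mol in electronic energy between the minima at the two ends of the path at B3LYP-D3(BJ)/def2-SVP in the gas phase.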